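Take the drawing and nothing else: `Clc1ccc(-[c:1]2nc[cH:3][n:9][n:8]2)cc1.c1csc([C:2]#[CH:7])c1>>Clc1ccc(-[c:1]2nc[cH:3][c:2](-c3cccs3)[cH:7]2)cc1.[N:9]#[N:8]`. The first reactant is a six-membered ring with three nitrogen atoms. C1 carries a chlorophenyl group and stands between N8 and a further ring nitrogen. The chlorine stands para on that phenyl ring. C3 carries only hydrogen and stands between N9 and a ring carbon. N8 and N9 are bonded to each other. In the alkyne, C2 and C7 share the triple bond, C2 carries the thiophene ring and C7 carries only hydrogen. The thiophene is joined through the carbon next to its sulfur.

Across the arrow, C1-C7 forms and C3-C2 forms, while C1-N8 breaks and N9-C3 breaks. Each new bond joins an alkyne carbon to a ring carbon of the first reactant. N8 and N9 leave as dinitrogen. The product ring is a pyridine that bears the chlorophenyl group and the thiophene ring. Nothing in the drawing says in what sequence these bonds change or what it costs.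

The step drawn here, read from left to right, is a Diels-Alder reaction of a triazine or pyridazine with an alkyne in which dinitrogen leaves in the same kinetic step. From the saddle point the path followed at this level leads down to the aromatic ring and dinitrogen and passes the bicyclic adduct's geometry without stopping at a minimum.

What follows is electronic energy at B3LYP-D3(BJ)/def2-SVP in the gas phase, with each barrier counted from the complex of the two partners, wherever nothing else is named. The charges are IAO charges and the bond orders are of Wiberg's kind, in the IAO basis.

Where on the path does the transition state lie? 14% of the stretch of the path in which the bonds change lies before the transition state. How high is it? The calculation gives a 28.7 kcal/mol barrier at B3LYP-D3(BJ)/def2-SVP in the gas phase, in electronic energy, above the complex of the two partners. Beside it stands a 29.2 kcal/mol barrier at ωB97M-V/def2-TZVP//B3LYP-D3(BJ)/def2-SVP in the gas phase, in electronic energy, above the complex of the two partners. How far have the four bonds moved at that point? The four forming and breaking bonds have made 21% of their change in bond order at the transition state, on average: by that measure (under 40% early, over 60% late) it is early; where it lies on the way, in per cent of the stretch, is another measure. Which of C1-C7 and C3-C2 has come further there? C1-C7 and C3-C2 are about equally far along at the transition state.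

Do these two change together, or one after the other? Along the path C1-C7 and C3-C2 change together. Does C1-C7 change ahead of C1-N8, or do the two keep pace? Along the path C1-C7 changes before C1-N8. And C3-C2 against N9-C3? Along the path C3-C2 changes before N9-C3. The path runs in two stages through a single transition state, with no minimum between them.

What do C1-C7 and C3-C2 measure on the way, and what do C1-N8 and N9-C3 measure at that same place? Once 25% of the stretch of the path in which the bonds change lies behind, the electronic energy at B3LYP-D3(BJ)/def2-SVP in the gas phase has come to 17.2 kcal/mol above the complex of the two partners; C1-C7 measures 1.83 Å (bond order 0.73), C3-C2 measures 1.93 Å (0.66), C1-N8 measures 1.45 Å (1.01), N9-C3 measures 1.43 Å (1.08). How much bond order do C1-N8 and N9-C3 keep further on? Once 75% of that stretch lies behind, the energy has come to -18.0 kcal/mol; C1-C7 measures 1.48 Å (bond order 1.09), C3-C2 measures 1.48 Å (1.06), C1-N8 measures 1.79 Å (0.59), N9-C3 measures 1.71 Å (0.66). At 75% of that stretch the path is not yet at its end: the energy there lies 74.4 kcal/mol above the minimum at the product end of the path. For the step, the calculation arrives at a reaction energy of -92.4 kcal/mol at B3LYP-D3(BJ)/def2-SVP in the gas phase, in electronic energy, between the minima at the two ends of the path.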